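Start with the bonds that form and break at this nickel centre: `[Ni:2]([C@H:1]([CH2:3]c1cc2c(s1)S(=O)(=O)N=C(N[C@H](CCCCC)C)N2)C(=O)OC)([Cl:6])<-[P:5](c1ccccc1)(C)C>>[NiH:2]<-1(<-[CH:3](c2sc3c(NC(N[C@@H](C)CCCCC)=NS3(=O)=O)c2)=[CH:1]1C(=O)OC)(<-[P:5](C)(C)c1ccccc1)[Cl:6]`.

By the drawing, Ni2-H3 forms, and C3-H3 breaks; C3 joins Ni2 as part of the bound alkene. What happens here is a beta-hydride elimination at nickel. At the start Ni2 holds dimethylphenylphosphine and chloride. The neural network potential OrbMol v2 supplied energies and geometries. An arrow shows a ligand atom that lends electrons to the metal, and neighbouring carbons with arrows are held side-on as one unit. It is not drawn, but at the start H3 and C3 are already held by Ni2, an agostic contact. C1 carries a methyl ester, and C3 carries a thiophene fused to a second ring with a sulfonyl group. The bound alkene ends with its two groups on opposite sides of the double bond.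

The forecaster had the structures, the type of step, the method and a remark on the start, but no number. The forecaster read the start as an alkyl already held side-on, with H3 leaning into the open site on Ni2 and the C3-H3 bond stretched, and judged the step to be mainly a slide of H3 onto the metal with little reorganisation. The forecaster reasoned that nickel, a first-row metal with a compact and fairly strong bond to hydride, made for a cheap shift. It reasoned that the phosphine opposite C1 weakened Ni2-C1 and helped the alkyl turn into a side-on alkene, while chloride, a weak opposite partner, could sit comfortably across from the incoming hydride. As the metal was neutral and less electrophilic than a cationic one, it took the starting hold to be moderate and the barrier to be not unusually small. It saw the ester and the electron-rich ring both conjugating with the forming alkene, and the ester making that alkene a good acceptor of back-donation, all in the product's favour. Against this it set the lost carbon-hydrogen bond, the lost strong metal-alkyl bond and some crowding in the substituted alkene, and it settled on a slightly uphill step with the product only a little below the saddle. It placed the saddle late, with Ni2-H3 already near its final hydride length.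

Now for what the calculation found, starting at the carbon that gives up its hydrogen. In the starting form Ni2-C3 reads 2.09 Å. C3-H3 is 1.21 Å in the starting form. Next comes the hydrogen on its way to the metal. Ni2-H3 is 1.62 Å in the starting form, 1.44 Å at the top of the barrier and 1.44 Å in the final form. The forecast of 1.48 Å for Ni2-H3 in the transition structure came out 0.04 Å too long. No length is given for C3-H3 at the saddle point, where the method is less sure. Then follow the carbons that become the alkene. Ni2-C1 moves from 1.91 Å in the starting form to 2.02 Å at the top of the barrier. C1-C3 measures 1.40 Å at the top of the barrier, against 1.48 Å in the starting form and 1.37 Å in the final form. Keep an eye on the phosphine and the chloride as well. Ni2-P5 measures 2.17 Å at the top of the barrier, against 2.22 Å in the starting form and 2.13 Å in the final form. At the top of the barrier Ni2-Cl6 stands at 2.20 Å; it is 2.15 Å in the starting form and 2.23 Å in the final form. At the start C1 stands across Ni2 from P5, at the end the former H3 from Cl6; forms with the ligands rearranged were not computed.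

Now for the energies. OrbMol v2 aims to copy ωB97M-V/def2-TZVPD; a small network trained at this level on like steps corrected the electronic energies. The complex was taken as a singlet throughout. The scale is gas-phase electronic energy, from the starting minimum. The path passes through a saddle point 5.2 kcal/mol above the start. The barrier rests on a single starting conformer. The step ends 3.2 kcal/mol above its start. Set these beside the forecast. The guess of 7.0 kcal/mol for the barrier was 1.8 kcal/mol too high. The forecast of 4.0 kcal/mol for end minus start turned out 0.8 kcal/mol too high. Carry these notes into your own planning of the cycle. In one direction, forward or back, the barrier lies near the error of the method. Zero-point energy is missing from the electronic energies, and a hydrogen moves in this step. Just this one step of the cycle was computed.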